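Look at the two sides as drawn: `C[Se:2]c1ccc(F)cc1.C1CC1[C:1](=[O:8])[O:7][OH:5]>>C[Se@:2](c1ccc(F)cc1)=[O:5].C1CC1[C:1]([OH:8])=[O:7]`. What sits on the reacting atoms? In the selenide `C[Se:2]c1ccc(F)cc1`, Se2 carries a methyl group and a phenyl ring with fluorine para to the selenium. The other molecule on the left is the peracid `[O:8]=[C:1]([O:7][OH:5])C1CC1`. Its carbon C1 bears a cyclopropyl group and a double bond to O8, O7 and O5 form the peroxide link, and H5 sits on O5 at the end of the chain. The step drawn here, read from left to right, is an oxidation of a selenide to the selenoxide by a peracid.

What do you find on the right? One molecule is the selenoxide `C[Se@@:2](=[O:5])c1ccc(F)cc1`, in which O5 is the new partner of Se2. The drawing gives that bond as a double bond and gives the selenium a defined configuration. The other molecule is the carboxylic acid `[O:7]=[C:1]([OH:8])C1CC1`, with a cyclopropyl group on C1.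

Which bonds are new, and which are gone? O5 passes from O7 to Se2: O5-O7 breaks and Se2-O5 forms. H5 passes from O5 to O8: O5-H5 breaks and H5-O8 forms. And what happens at C1? You can read that off the acid as well: C1-O8 drops to a single bond and O7-C1 rises to a double bond. On the right, then, O8 is the hydroxyl oxygen and O7 is the carbonyl oxygen.

By reaction energy is meant the difference between the separate, relaxed molecules of the two sides; both levels are run on one set of geometries, from B3LYP-D3(BJ)/def2-SVP; the energies are electronic, in the gas phase. This step's reaction energy is -25.0 kcal/mol at B3LYP-D3(BJ)/def2-SVP and -30.7 kcal/mol at ωB97M-V/def2-TZVP; that is a shift of -5.7 kcal/mol. In this class, with 47 steps counted, the shift has a median of -5.1 kcal/mol, eight of ten from -6.0 kcal/mol to -3.7 kcal/mol; this step, not one of those counted, lies inside that span. On a further step of the class, the estimate of the reaction energy at ωB97M-V/def2-TZVP is the value at B3LYP-D3(BJ)/def2-SVP less 5.1 kcal/mol, usually to within 1.4 kcal/mol (how far that span reaches from its median); the margin tells how well the one level can stand in for the other in this class, not how accurate either is. This step by the rule: -25.0 kcal/mol less 5.1 kcal/mol comes to -30.1 kcal/mol; the calculation at ωB97M-V/def2-TZVP has -30.7 kcal/mol; the two values lie 0.6 kcal/mol apart, inside the margin; if the 5.1 kcal/mol is left out, the gap comes to 5.7 kcal/mol.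

How often such an estimate holds was counted on some computed cases of the class; for further cases it may hold less often.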